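`CCC(=O)[C:4](=[CH2:6])[CH2:8][S@@:3](C)=[O:2]`

Note to self, bonds to track in this step: C6-O2 has to form and C8-S3 has to break, as drawn in `CCC(=O)[C:4](=[CH2:6])[CH2:8][S@@:3](C)=[O:2]>>CCC(=O)[C:4]([CH2:6][O:2][S:3]C)=[CH2:8]`. The step drawn here, read from left to right, is a [2,3]-sigmatropic rearrangement of an allylic sulfoxide or selenoxide (the Mislow-Evans type).

The left side is `[CH2:6]=[C:4]([CH2:8][S@@:3](C)=[O:2])C(=O)CC`. S3 carries O2, a methyl group and C8, and it is drawn as a stereocentre. C8 is a methylene joined to C4. C4 carries the ketone carbonyl, whose other side is an ethyl group, and it is double-bonded to the methylene end C6. Read as a chain, the reacting atoms run O2, S3, C8, C4, C6, with O2 and C6 at the two ends. Joining those ends closes a ring of five atoms, and that is the ring the reacting atoms form at the transition state.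

The right side is `[CH2:8]=[C:4]([CH2:6][O:2][S:3]C)C(=O)CC`. There C6 is bonded to O2, O2 is bonded to S3, and S3 keeps its methyl group. C8 is now the methylene end of the alkene. In the drawing, C4-C8 rises to a double bond, C6-C4 drops to a single bond and S3-O2 drops to a single bond. The ketone and its ethyl group stand on C4 on both sides, and the stereocentre at S3 is gone from the right side.

That covers the drawing. Two conventions for everything computed from here on. Unless something else is named, an energy here is an electronic energy at B3LYP-D3(BJ)/def2-SVP in the gas phase, and a barrier is counted from the minimum at the reactant end of the path. Charges are IAO charges and bond orders are Wiberg bond orders in the IAO basis.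

Along the path, look at the gap between C6 and O2 and at C8-S3: at 23% of the stretch of the path in which the bonds change the electronic energy at B3LYP-D3(BJ)/def2-SVP in the gas phase is 6.6 kcal/mol above the minimum at the reactant end of the path, with C6-O2 at 2.45 Å (bond order 0.10), C8-S3 at 2.03 Å (0.71). The path runs in one stage.

Where does the transition state lie? The transition state comes at 54% of the stretch of the path in which the bonds change.

How high does that saddle point stand? The computed step has a barrier of 12.8 kcal/mol in electronic energy above the minimum at the reactant end of the path at B3LYP-D3(BJ)/def2-SVP in the gas phase. Beside it stands a barrier of 25.0 kcal/mol in electronic energy above the minimum at the reactant end of the path at ωB97M-V/def2-TZVP//B3LYP-D3(BJ)/def2-SVP in the gas phase.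

How much of the bond-order change is done at the transition state? The two forming and breaking bonds have made 45% of their change in bond order at the transition state, on average: by that measure (under 40% early, over 60% late) it is central; where it lies on the way, in per cent of the stretch, is another measure.

Now back to C6-O2 and C8-S3, beyond the saddle point: at 97% of the stretch of the path in which the bonds change the electronic energy at B3LYP-D3(BJ)/def2-SVP in the gas phase is 0.5 kcal/mol below the minimum at the reactant end of the path, with C6-O2 at 1.47 Å (bond order 0.90), C8-S3 at 2.88 Å (0.06). At 97% of that stretch the path is not yet at its end: the energy there lies 7.5 kcal/mol above the minimum at the product end of the path. The calculation gives a reaction energy in electronic energy between the minima at the two ends of the path at B3LYP-D3(BJ)/def2-SVP in the gas phase that comes to -8.0 kcal/mol. The def2-SVP basis is too small for the bonds of oxidised sulfur. With the geometries unchanged, a better level, ωB97M-V/def2-TZVP, gives this step a reaction energy of +3.7 kcal/mol. In electronic energy the step is therefore uphill, not downhill.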